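`[CH:9]#[N+:5][S-:2].FC(F)(F)[N:6]=[CH2:4]>>FC(F)(F)[N:6]1[CH:9]=[N:5][S:2][CH2:4]1`

`C[C:9]#[N+:5][S-:2].FC(F)(F)[N:6]=[CH2:4]>>C[C:9]1=[N:5][S:2][CH2:4][N:6]1C(F)(F)F`

The pair shown is made of two reactions of a single class: from left to right as drawn, a 1,3-dipolar cycloaddition of a nitrile sulfide to an imine each time.

In both the hydrogen member and the methyl member, the same imine stands on the left-hand side: N6 carries the trifluoromethyl group and is doubly bonded to the methylene carbon C4. Its partner on that side is a nitrile sulfide with the chain C9, N5, S2, in which C9 is triply bonded to N5, N5 bears a positive formal charge and S2 a negative one. The right-hand side of each reaction is one neutral molecule built on a five-membered ring. Two bonds form between the partners: C9-N6 and S2-C4. The ring then runs through N6, C9, N5, S2 and C4. C9-N5 drops to a double bond, and N6-C4 drops to a single bond. The formal charges of the nitrile sulfide are gone on the right-hand side. The one changed group sits on C9: a hydrogen atom in the hydrogen member, a methyl group in the methyl member. C9 is itself an atom whose bonds change. On the left-hand side the group stands on the terminal carbon of the nitrile sulfide; on the right-hand side it stands on the ring carbon between N5 and N6.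

Reactants and products keep the structures optimised at B3LYP-D3(BJ)/def2-SVP, where their harmonic frequencies are computed as well; the level B3LYP-D3(BJ)/def2-SVP and the gas phase are common to the four reaction energies; both reaction energies are defined alike: the difference between the separate, relaxed molecules of the two sides, with the left-hand side subtracted; lower means further towards the negative; at 1.0 kcal/mol or less apart, two reaction energies are too close to call; free energy is meant at 298.15 K, with each molecule as an ideal gas at 1 atm; where two molecules become one, the free motion of two is traded for vibration in one, and the entropy so lost puts the reaction energy in free energy above the electronic one. The hydrogen member has a reaction energy of -45.9 kcal/mol in electronic energy, the methyl member one of -42.5 kcal/mol; the hydrogen member's reaction energy is the lower of the two, by 3.4 kcal/mol. Taken in free energy, the reaction energy is -30.3 kcal/mol in the hydrogen member's case and -26.3 kcal/mol in the methyl member's, so that the hydrogen member lies 4.0 kcal/mol lower. Subtracting the hydrogen member's reaction energy from the methyl member's gives the energy of a formal exchange: the methyl member's reaction forwards, the hydrogen member's backwards. Between electronic energy and free energy the shifts in reaction energy are +15.6 kcal/mol for the hydrogen member, +16.2 kcal/mol for the methyl member; the difference reads +3.4 kcal/mol in electronic energy and +4.0 kcal/mol in free energy and so changes by 0.6 kcal/mol. For 67 pairs from 56 reactions of the class, the median sizes are 17.4 kcal/mol for the shift of a reaction energy and 0.6 kcal/mol for the change of a difference; in eight pairs out of ten the change stays at 2.0 kcal/mol or less; of 51 pairs with a lower member in electronic energy, that member is still the lower in free energy in 47, the other one in none, and the call is too close in 4; that count includes this pair. For a pair of the class that was not counted, estimate the difference in free energy by the one in electronic energy; eight times out of ten the two lie within 2.0 kcal/mol; of the 51 ranked pairs the ranking survives in 47; single reaction energies are shifted at least twice as much, 17.4 kcal/mol against 0.6 kcal/mol in the median; the 2.0 kcal/mol reflects how the differences scatter, not how accurate the harmonic treatment is. In this pair the difference changes by 0.6 kcal/mol, within the rule's 2.0 kcal/mol; and the hydrogen member keeps the lower reaction energy from electronic energy to free energy.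

How often such an estimate holds was counted on some computed cases of the class; for further cases it may hold less often.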